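I start from the drawing: `CS(=O)(=O)[C:3]([CH:1]=[CH2:7])=[CH2:6].Fc1cc(F)cc([CH:9]=[O:2])c1>>CS(=O)(=O)[C:3]1=[CH:1][CH2:7][O:2][C@H:9](c2cc(F)cc(F)c2)[CH2:6]1`. Two bonds have to form, C6-C9 and C7-O2, and no bond breaks as drawn. C9-O2 drops to a single bond. C1-C7 drops to a single bond. C6-C3 drops to a single bond. C3-C1 rises to a double bond. The sulfonyl group stays on C3 and the difluorophenyl ring stays on C9. A new ring of six atoms closes through C3, C1, C7, O2, C9 and C6.

As drawn, from left to right, this step is a hetero-Diels-Alder reaction of a diene with a heterodienophile.

Two molecules meet, and a saddle point lies between them. How high is it? That question splits at once. Which kind of energy do I quote? From which zero do I count? Where does the step end?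

I fix my convention now: unless something else is named, an energy here is an electronic energy at ωB97M-V/def2-TZVP on geometries from B3LYP-D3(BJ)/def2-SVP in the gas phase and a barrier is counted from the separated molecules. The path computed for this step runs through the exo saddle point. My reference value is a barrier of 25.1 kcal/mol above the separated molecules, in electronic energy at ωB97M-V/def2-TZVP//B3LYP-D3(BJ)/def2-SVP in the gas phase.

Now I walk through the kinds of energy, one at a time. With zero-point energy included, I write down a barrier of 26.5 kcal/mol above the separated molecules, in electronic energy with zero-point energy at ωB97M-V/def2-TZVP//B3LYP-D3(BJ)/def2-SVP in the gas phase. Enthalpy comes next, and I have a barrier of 25.9 kcal/mol above the separated molecules, in enthalpy at ωB97M-V/def2-TZVP//B3LYP-D3(BJ)/def2-SVP in the gas phase. The harmonic free energy comes to a barrier of 39.4 kcal/mol above the separated molecules, in free energy (harmonic, 1 atm) at ωB97M-V/def2-TZVP//B3LYP-D3(BJ)/def2-SVP in the gas phase.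

The treatment of low modes after Grimme gives each vibration an entropy between that of a harmonic oscillator and that of a free rotor, the softer the vibration the closer to the rotor, and it leaves zero-point energy and enthalpy harmonic. With that treatment I arrive at a barrier of 41.1 kcal/mol above the separated molecules, in free energy (low modes after Grimme, 1 atm) at ωB97M-V/def2-TZVP//B3LYP-D3(BJ)/def2-SVP in the gas phase.

The standard state is my last switch. I make it for the harmonic treatment and reach a barrier of 37.6 kcal/mol above the separated molecules, in free energy (harmonic, 1 M) at ωB97M-V/def2-TZVP//B3LYP-D3(BJ)/def2-SVP in the gas phase. I make it for the low-mode treatment and reach a barrier of 39.2 kcal/mol above the separated molecules, in free energy (low modes after Grimme, 1 M) at ωB97M-V/def2-TZVP//B3LYP-D3(BJ)/def2-SVP in the gas phase.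

Now the zero. How far apart do the two zeros lie? Counted from the complex of the two partners the barrier in electronic energy at B3LYP-D3(BJ)/def2-SVP in the gas phase is 9.4 kcal/mol higher than counted from the separated molecules. One caution: in a basis of this size each partner borrows the other's basis functions once the two are close, which lowers the complex and the transition state by a few kcal/mol against the separated molecules (basis-set superposition).

I now move my zero. The calculation gives a barrier of 32.8 kcal/mol above the complex of the two partners, in electronic energy at ωB97M-V/def2-TZVP//B3LYP-D3(BJ)/def2-SVP in the gas phase. Turning to free energy, I read a barrier of 36.5 kcal/mol above the complex of the two partners, in free energy (harmonic, 1 M) at ωB97M-V/def2-TZVP//B3LYP-D3(BJ)/def2-SVP in the gas phase.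

I go on to the product end of the path. The step has a -20.9 kcal/mol reaction energy between the minima at the two ends of the path, in electronic energy at ωB97M-V/def2-TZVP//B3LYP-D3(BJ)/def2-SVP in the gas phase. I note a -16.5 kcal/mol reaction energy between the minima at the two ends of the path, in electronic energy at B3LYP-D3(BJ)/def2-SVP in the gas phase.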